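Take the reaction as drawn, `c1ccc(-[n:9]2[n:5][n:1][c:4](-c3ccccn3)[n:2]2)cc1>>c1ccc([N-:9][N+:2]#[C:4]c2ccccn2)cc1.[N:5]#[N:1]`, and read off which groups sit on its reacting atoms. The step drawn here, read from left to right, is a loss of dinitrogen from a 2,5-disubstituted tetrazole to a nitrile imine.

What are the two substituents? N9 bears an unsubstituted phenyl ring, and C4 bears a pyridine ring, joined through the carbon next to the pyridine nitrogen. The tetrazole itself is a five-membered ring of four nitrogens and one carbon. Read round it from N9: N5, N1, C4, N2, and back to N9. N5, N1 and N2 carry no substituent at all. You can see, then, that the two substituted ring atoms, N9 and C4, have N2 alone between them on one side and the pair N5 and N1 between them on the other. The reactant as drawn carries no formal charges.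

Which bonds have to change? Two bonds break: C4-N1 and N9-N5. Look at what each one joins: C4-N1 ties the pair to the carbon, and N9-N5 ties the pair to the phenyl-bearing nitrogen. Once both are gone, the ring is open and the pair N5 and N1 stands apart as a molecule of its own, with N5-N1 as its triple bond. The bonds from N9 and C4 to their rings stay as drawn, and N9 stays bonded to N2.

And what is new in the larger product? C4-N2 is drawn there as a triple bond, so C4 now bears the pyridine ring and that triple bond alone. N2 carries a formal positive charge, and N9, which bears the phenyl ring and N2, carries a formal negative charge.

Counted from the reactant at its lowest located minimum; in this class one molecule passes through the saddle point; all at B3LYP-D3(BJ)/def2-SVP, geometries and harmonic frequencies too, as an ideal gas at 298.15 K and 1 atm. A Gibbs free energy of activation adds to the electronic barrier the changes in zero-point energy, thermal enthalpy and, times minus the temperature, entropy. 38.3 kcal/mol in electronic energy, 33.3 kcal/mol in free energy: a correction of -5.0 kcal/mol. By itself the entropy term is -2.0 kcal/mol: on one molecule's way to the saddle point, translation and nearly all rotation stay as they were. 197 reactions of the class are counted: their median correction is -4.7 kcal/mol, and four of five run from -5.0 kcal/mol to -4.1 kcal/mol; here it lies at the lower end of that range. Taking 4.7 kcal/mol off the electronic barrier of each of these reactions gave the one in free energy to within 0.6 kcal/mol in at least four cases in five: the margin to keep. 38.3 kcal/mol less 4.7 kcal/mol leaves 33.6 kcal/mol; computed: 33.3 kcal/mol; the gap, 0.3 kcal/mol, lies inside the margin.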